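`C/[N+:1]([O-:9])=[CH:4]/C1CC1.C[C:3]#[C:6]Br`

On N1 of `C/[N+:1]([O-:9])=[CH:4]/C1CC1` sit a methyl group and O9; N1 bears a formal positive charge and O9 a formal negative charge. A double bond joins N1 to C4, which bears one hydrogen and a cyclopropyl group. In `C[C:3]#[C:6]Br`, a triple bond joins C3 and C6; C3 bears a methyl group and C6 a bromine atom, and neither alkyne carbon bears hydrogen. The reaction as drawn is `C/[N+:1]([O-:9])=[CH:4]/C1CC1.C[C:3]#[C:6]Br>>C[N:1]1[O:9][C:6](Br)=[C:3](C)[C@H:4]1C1CC1`. As drawn, from left to right, this step is a 1,3-dipolar cycloaddition of a nitrone to an alkyne.

The three-atom unit O9, N1, C4 meets the alkyne at both of its ends. Two bonds form: C4-C3, to the alkyne carbon with the methyl group, and O9-C6, to the alkyne carbon with the bromine atom. C4-N1 drops to a single bond. C3-C6, a triple bond in the alkyne, is a double bond in the product. At the saddle point the reacting atoms form a ring of five atoms. The product holds a new five-membered ring of N1, O9, C6, C3 and C4, and the formal charges on N1 and O9 are gone. C6 now bears the bromine atom and O9, and C3 bears its methyl group and C4. C4 bears its hydrogen, the cyclopropyl group, N1 and C3; it is a stereocentre, drawn in one configuration. Gas phase, electronic energies, barriers from the separated molecules; the geometries come from B3LYP-D3(BJ)/def2-SVP. -8.8 kcal/mol: by so much this step's barrier moves from B3LYP/def2-SVP, 19.6 kcal/mol, to B3LYP-D3(BJ)/def2-SVP, 10.8 kcal/mol. Among the 194 steps of its class computed alike the median move is -7.7 kcal/mol; between -9.1 kcal/mol and -6.1 kcal/mol lie eight of ten: this step lies inside that span. In eight of ten or more of these steps the class's median, added to the barrier at B3LYP/def2-SVP, gave the barrier at B3LYP-D3(BJ)/def2-SVP to within 1.6 kcal/mol: on a next step of the class computed alike allow for that much. For this step the sum is 11.9 kcal/mol and the barrier at B3LYP-D3(BJ)/def2-SVP 10.8 kcal/mol: 1.1 kcal/mol apart, within the allowance; with nothing added the two barriers lie 8.8 kcal/mol apart; this step is itself among the 194 steps counted.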